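`C[C:1](C)=[S+:6][O-:2].N#C[C:4]#[C:3]C#N`

The ring of reacting atoms at the saddle point has five members, C1, S6, O2, C3 and C4, in this reaction: `C[C:1](C)=[S+:6][O-:2].N#C[C:4]#[C:3]C#N>>C[C:1]1(C)[S:6][O:2][C:3](C#N)=[C:4]1C#N`. The step drawn here, read from left to right, is a 1,3-dipolar cycloaddition of a sulfine (a thiocarbonyl oxide) to an alkyne.

On the left, C1 carries two methyl groups and a double bond to S6, S6 carries a formal plus charge, and O2 a formal minus charge. The partner has a triple bond between C3 and C4, with one cyano group on each of those carbons. Reading across the arrow, two bonds form: C1-C4 joins the carbon of the sulfine to the alkyne, and O2-C3 closes the ring from the oxygen end. C1-S6 drops to a single bond, and C4-C3 drops to a double bond. The formal charges are gone on the right. The product is a neutral five-membered ring with sulfur and oxygen next to each other, both methyl groups on one carbon and a cyano group on each carbon of the double bond.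

The saddle point and the minima on both sides were optimised at B3LYP-D3(BJ)/def2-SVP in the gas phase, and every other level here is a single-point energy on those same geometries. How high is the barrier at the geometry's own level? How far does that number differ at the other levels? And what does each level give for the whole step?

To read the numbers that come, energies are given in electronic energy at B3LYP-D3(BJ)/def2-SVP in the gas phase, unless something else is named, and a barrier is counted from the separated molecules. Take the other levels one at a time. For a start, going from B3LYP-D3(BJ)/def2-SVP to M06-2X/6-31G(d)//B3LYP-D3(BJ)/def2-SVP, in electronic energy in the gas phase, raises the barrier, counted from the separated molecules, by 1.8 kcal/mol. With the basis set of the geometry kept and another functional in place, going from B3LYP-D3(BJ)/def2-SVP to PBE0-D3(BJ)/def2-SVP//B3LYP-D3(BJ)/def2-SVP, in electronic energy in the gas phase, lowers the barrier, counted from the separated molecules, by 1.3 kcal/mol. With that same functional and a new basis set, going from B3LYP-D3(BJ)/def2-SVP to PBE0-D3(BJ)/def2-TZVP//B3LYP-D3(BJ)/def2-SVP, in electronic energy in the gas phase, raises the barrier, counted from the separated molecules, by 6.5 kcal/mol. With that basis set kept and a further functional, going from B3LYP-D3(BJ)/def2-SVP to ωB97X-D/def2-TZVP//B3LYP-D3(BJ)/def2-SVP, in electronic energy in the gas phase, raises the barrier, counted from the separated molecules, by 12.5 kcal/mol.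

Now the barriers themselves, in the same order of levels. On the geometries optimised at B3LYP-D3(BJ)/def2-SVP, the saddle point's and those of the minima on both sides, the barrier in electronic energy above the separated molecules in the gas phase comes to 7.1 kcal/mol at B3LYP-D3(BJ)/def2-SVP, 9.0 kcal/mol at M06-2X/6-31G(d), 5.8 kcal/mol at PBE0-D3(BJ)/def2-SVP, 13.6 kcal/mol at PBE0-D3(BJ)/def2-TZVP and 19.6 kcal/mol at ωB97X-D/def2-TZVP.

Then the whole step, from the sulfine and the alkyne to the ring. Across the arrow, the calculation has a -57.1 kcal/mol reaction energy in electronic energy between the separate, relaxed molecules of the two sides at B3LYP-D3(BJ)/def2-SVP in the gas phase. Beside it stands a -63.9 kcal/mol reaction energy in electronic energy between the separate, relaxed molecules of the two sides at M06-2X/6-31G(d)//B3LYP-D3(BJ)/def2-SVP in the gas phase. The next level gives a -64.5 kcal/mol reaction energy in electronic energy between the separate, relaxed molecules of the two sides at PBE0-D3(BJ)/def2-SVP//B3LYP-D3(BJ)/def2-SVP in the gas phase. Then comes a -49.3 kcal/mol reaction energy in electronic energy between the separate, relaxed molecules of the two sides at PBE0-D3(BJ)/def2-TZVP//B3LYP-D3(BJ)/def2-SVP in the gas phase. The final level of the five gives a -47.4 kcal/mol reaction energy in electronic energy between the separate, relaxed molecules of the two sides at ωB97X-D/def2-TZVP//B3LYP-D3(BJ)/def2-SVP in the gas phase.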